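`C[CH:7]=[O:3].C/[CH:1]=[CH:4]\N`

What has to be made and broken among C7, O3, C1 and C4 in `C[CH:7]=[O:3].C/[CH:1]=[CH:4]\N>>C[C@@H:7]1[O:3][C@@H:4](N)[C@H:1]1C`? The bonds that change in this step: a carbon-carbon bond forms, a carbon-oxygen bond forms, a carbon-carbon double bond becomes a single bond and a carbon-oxygen double bond becomes a single bond; the members of its class, steps that start from two molecules, drawn from a public data set and recomputed here, share this pattern. The sorting looks at the changing bonds and at which of them share an atom, at nothing beyond in the molecules; the members hold up to 10 non-hydrogen atoms.

Which molecules carry these atoms? One molecule is acetaldehyde, where C7 bears a methyl group and one hydrogen and is double-bonded to O3. The other is an enamine of three carbons, with C1 double-bonded to C4. C1 bears a methyl group and one hydrogen, and C4 bears the amino group and one hydrogen. The drawing places the methyl group and the amino group on the same side of that double bond.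

Which atoms meet which? The new C7-C1 bond joins the aldehyde carbon to the methyl-bearing end of the double bond. The new O3-C4 bond joins the aldehyde oxygen to the amino-bearing end. C4-C1 drops to a single bond, and C7-O3 drops to a single bond.

What is new in the product? It is an oxetane, a four-membered ring of O3, C4, C1 and C7. In it C4 carries O3 and the amino group on one carbon, O3 is an ether oxygen between C4 and C7, and C7, C4 and C1 are each drawn with a defined configuration.

The two barriers told here count from the separated molecules; in this class two molecules meet at the saddle point; all at B3LYP-D3(BJ)/def2-SVP in the gas phase, the geometries and harmonic frequencies too. To the electronic barrier is added the change in zero-point energy, the energy that a molecule's vibrations keep even at absolute zero. A correction of +1.8 kcal/mol leads from this step's barrier of 32.4 kcal/mol in electronic energy to 34.2 kcal/mol with zero-point energy. In the 181 steps counted for this class the median correction is +1.0 kcal/mol, four in five from +0.1 kcal/mol to +2.0 kcal/mol; this step's correction lies inside that range. Adding 1.0 kcal/mol to the electronic barrier of each of these steps gave the one with zero-point energy to within 1.0 kcal/mol in at least four cases in five: the margin to keep. This step's own sum, 33.4 kcal/mol, misses the computed 34.2 kcal/mol by 0.8 kcal/mol: inside the margin.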